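Look at what sits on or next to the reacting atoms in `N#Cc1cccc([C:3]#[N+:8][O-:6])c1.COC(=O)[C:7]#[C:2]C(F)(F)F>>COC(=O)[c:7]1[o:6][n:8][c:3](-c2cccc(C#N)c2)[c:2]1C(F)(F)F`. As drawn, from left to right, this step is a 1,3-dipolar cycloaddition of a nitrile oxide to an alkyne. In the aryl partner, C3 carries a benzene ring, and that ring has a cyano group meta to C3. C3 is triple-bonded to N8, N8 carries a formal positive charge, and O6, bonded to N8, carries a formal negative charge. The other molecule is an alkyne whose two carbons, C7 and C2, each carry a group and no hydrogen: a methyl ester on C7 and a trifluoromethyl group on C2. The carbonyl carbon of the ester is bonded directly to C7, and the carbon of the trifluoromethyl group directly to C2. Two new bonds form, one at each end of the chain of C3, N8 and O6. C3-C2 forms between the aryl-bearing carbon and the trifluoromethyl-bearing alkyne carbon. O6-C7 forms between the oxygen and the ester-bearing alkyne carbon. The triple bonds C3-N8 and C2-C7 both become bonds of the new ring. That ring has five atoms, C7, O6, N8, C3 and C2, and in it C2 stands between the aryl-bearing carbon and the ester-bearing carbon. The product, an isoxazole, carries no formal charges. Every barrier is taken from the separated molecules; all barriers rest on electronic energies from B3LYP-D3(BJ)/def2-SVP; the structures are the gas-phase ones throughout, and a solvent model is laid on them in single-point calculations. For this step a barrier of 5.5 kcal/mol in the gas phase stands beside one of 6.2 kcal/mol in a conductor-like polarizable continuum model of toluene, and the shift is +0.7 kcal/mol. Taking the 285 counted steps of the class together, a median shift of +1.1 kcal/mol is found, and a span of +0.6 kcal/mol to +1.6 kcal/mol for eight of ten; this step, itself counted, lies within that span. For a further step that belongs to this class, the class's rule gives that step's barrier in the conductor-like model of toluene as the one in the gas phase plus 1.1 kcal/mol, plus or minus 0.5 kcal/mol, the farthest that the span runs from its median; that margin is on the change of medium alone. On the present step 5.5 kcal/mol plus 1.1 kcal/mol comes out at 6.6 kcal/mol, and the calculation in the conductor-like model of toluene has 6.2 kcal/mol, a distance of 0.4 kcal/mol, inside the margin; with nothing added the gap would be 0.7 kcal/mol.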